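In the dipole `CC(=O)[N-:1][N+:8](C)=[CH2:4]` the methylene carbon C4 is doubly bonded to the positively charged N8, which carries a methyl group, and N8 is joined to the negatively charged N1, which carries an acetyl group. In the alkene partner `C/[CH:3]=[CH:5]/C=O` a methyl group sits on C3 and a formyl group on C5. C4-C3 forms and N1-C5 forms, so a ring closes. C4-N8 drops to a single bond, and C3-C5 drops to a single bond. The product `CC(=O)[N:1]1[N:8](C)[CH2:4][C@H:3](C)[C@H:5]1C=O` holds a five-membered ring with two adjacent nitrogen atoms. The transition state located for this step is of the endo shape, with the formyl group s-cis to the reacting C3-C5 double bond.

From the structures alone, the forecaster reasoned that the acetyl group on the anionic nitrogen would take away some of the dipole's reactivity and so raise the barrier. The forecaster thought that the substituted enal would add a further cost. For the reaction energy, the forecaster argued that two pi bonds would be traded for two sigma bonds in an unstressed ring, so that a marked release of energy should follow. It reasoned that the loss of delocalisation in the dipole and at the acylated nitrogen would reduce that release.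

A convention comes before any energy: what follows is electronic energy at ωB97M-V/def2-TZVP on geometries from B3LYP-D3(BJ)/def2-SVP in the gas phase wherever nothing else is named, with each barrier counted from the separated molecules. For the saddle point the calculation gives a barrier in electronic energy above the separated molecules at ωB97M-V/def2-TZVP//B3LYP-D3(BJ)/def2-SVP in the gas phase that comes to 6.4 kcal/mol. The blind forecast of 15.0 kcal/mol for the barrier in electronic energy above the separated molecules at ωB97M-V/def2-TZVP//B3LYP-D3(BJ)/def2-SVP in the gas phase lies 8.6 kcal/mol over the calculated value. Across the whole step the computed result is a reaction energy in electronic energy between the separate, relaxed molecules of the two sides at ωB97M-V/def2-TZVP//B3LYP-D3(BJ)/def2-SVP in the gas phase that comes to -46.2 kcal/mol. As for the energy of reaction, the blind forecast of -31.0 kcal/mol for the reaction energy in electronic energy between the separate, relaxed molecules of the two sides at ωB97M-V/def2-TZVP//B3LYP-D3(BJ)/def2-SVP in the gas phase lies 15.2 kcal/mol over the calculated value.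

The same saddle point can be quoted in other kinds of energy. With the vibrational ground level included, going from electronic energy to electronic energy with zero-point energy at B3LYP-D3(BJ)/def2-SVP in the gas phase raises the barrier, counted from the separated molecules, by 1.9 kcal/mol. The enthalpy of activation is the difference in enthalpy between the transition state and the reactants, that is, the electronic energy with zero-point and thermal terms added. Here going from electronic energy to enthalpy at B3LYP-D3(BJ)/def2-SVP in the gas phase raises the barrier, counted from the separated molecules, by 1.1 kcal/mol, and the optimised structures then yield a barrier in enthalpy above the separated molecules at ωB97M-V/def2-TZVP//B3LYP-D3(BJ)/def2-SVP in the gas phase that comes to 7.5 kcal/mol. In free energy one finds a barrier in free energy (harmonic, 1 atm) above the separated molecules at ωB97M-V/def2-TZVP//B3LYP-D3(BJ)/def2-SVP in the gas phase that comes to 21.9 kcal/mol. With the other treatment of the low modes the result is a barrier in free energy (low modes after Grimme, 1 atm) above the separated molecules at ωB97M-V/def2-TZVP//B3LYP-D3(BJ)/def2-SVP in the gas phase that comes to 22.1 kcal/mol.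

The level of theory can be varied as well: with the saddle point and the minima on both sides kept as optimised at B3LYP-D3(BJ)/def2-SVP, the barrier in electronic energy above the separated molecules in the gas phase comes to -0.1 kcal/mol at B3LYP-D3(BJ)/def2-SVP, -1.6 kcal/mol at PBE0-D3(BJ)/def2-SVP, 3.2 kcal/mol at PBE0-D3(BJ)/def2-TZVP, 7.7 kcal/mol at ωB97X-D/def2-TZVP and 6.4 kcal/mol at ωB97M-V/def2-TZVP. Back at the reference level, with the standard state changed too, the step has a barrier in free energy (low modes after Grimme, 1 M) above the separated molecules at ωB97M-V/def2-TZVP//B3LYP-D3(BJ)/def2-SVP in the gas phase that comes to 20.3 kcal/mol.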